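Student: How high is the barrier for this ketene to close its ring, and what happens to the bonds on the way?

Tutor: Let us take it slowly. Start with the drawing, `C/[CH:6]=[CH:1]/[CH:3]=[CH:4]\[C:7](c1ccoc1)=[C:9]=O>>C[C@H:6]1[CH:1]=[CH:3][CH:4]=[C:7](c2ccoc2)[C:9]1=O`, and with the groups on the reacting atoms. C9 is the ketene carbon: it carries the oxygen and has a double bond to C7. C7 carries the furan ring, whose oxygen stands outside the reacting chain. C6, at the other end of the chain, carries a methyl group and a hydrogen, and it has a double bond to C1. C3 and C4 link C1 to C7, with a double bond between them, and each of C1, C3 and C4 carries a hydrogen.

The step drawn here, read from left to right, is a six-electron ring closure of a dienylketene to a cyclohexa-2,4-dienone.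

Now compare the two sides of the drawing. C9-C6 forms. C7-C4 rises to a double bond, and C3-C1 rises to a double bond. C9-C7 drops to a single bond, C4-C3 drops to a single bond, and C1-C6 drops to a single bond. The product as drawn holds a new ring of six carbon atoms. In that product C6 has four different neighbours: C9, C1, the methyl group and a hydrogen. The furan ring stays on C7, and the oxygen stays on C9.

With that in hand, we can walk along the path. Two conventions come in here. The level is B3LYP-D3(BJ)/def2-SVP in the gas phase and the energies are given in electronic energy, unless something else is named; a barrier is counted from the minimum at the reactant end of the path. Also, by bond order is meant the Wiberg bond order in the IAO basis.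

The atoms to watch are C9 and C6. 3% into the stretch of the path in which the bonds change, the electronic energy at B3LYP-D3(BJ)/def2-SVP in the gas phase stands at 1.9 kcal/mol above the minimum at the reactant end of the path; C9-C6 is 2.56 Å long (bond order 0.08).

Where does the transition state lie? The transition state lies at 38% of the stretch of the path in which the bonds change.

How far has the bond change come at that point? Judged by how far the bond change has come at the transition state, 24% (under 40% early, over 60% late), the transition state is early; the per cent of the stretch says where it lies on the way, which is another measure.

How high is the barrier, then? The calculation finds a barrier in electronic energy above the minimum at the reactant end of the path at B3LYP-D3(BJ)/def2-SVP in the gas phase that comes to 3.8 kcal/mol. Beside it stands a barrier in electronic energy above the minimum at the reactant end of the path at ωB97M-V/def2-TZVP//B3LYP-D3(BJ)/def2-SVP in the gas phase that comes to 7.7 kcal/mol.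

Along the path the bonds change in one stage.

Where does C9-C6 reach its midpoint? C9-C6 is half changed at 56% of the stretch of the path in which the bonds change.

Look again at C9 and C6. 99% into the stretch of the path in which the bonds change, the electronic energy at B3LYP-D3(BJ)/def2-SVP in the gas phase stands at 20.8 kcal/mol below the minimum at the reactant end of the path; C9-C6 is 1.63 Å long (bond order 0.91). At 99% of that stretch the path is not yet at its end: the energy there lies 10.6 kcal/mol above the minimum at the product end of the path. The step has a reaction energy of -31.4 kcal/mol in electronic energy between the minima at the two ends of the path at B3LYP-D3(BJ)/def2-SVP in the gas phase.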